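`FC(F)(F)c1ccc([N:9]=[N+:2]=[N-:1])cc1.CS(=O)(=O)[C:7]#[N:3]`

What are the molecules of this step, which bonds between labelled atoms are new on the product side, and how does the step stand in its class? N9, the azide nitrogen attached to the ring, carries a benzene ring, and that ring holds a trifluoromethyl group para to N9. C7, the carbon of the cyano group, carries a methylsulfonyl group, whose sulfur holds a methyl group and two oxygens. The step as drawn is `FC(F)(F)c1ccc([N:9]=[N+:2]=[N-:1])cc1.CS(=O)(=O)[C:7]#[N:3]>>CS(=O)(=O)[c:7]1[n:9](-c2ccc(C(F)(F)F)cc2)[n:2][n:1][n:3]1`. The step drawn here, read from left to right, is a 1,3-dipolar cycloaddition of an organic azide to a cyano group.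

The left side holds two molecules. The first, `[N-:1]=[N+:2]=[N:9]c1ccc(C(F)(F)F)cc1`, is an aryl azide: its chain of three nitrogens runs N9, N2, N1, with a formal positive charge drawn on N2 and a formal negative charge drawn on N1. The second, `CS(=O)(=O)[C:7]#[N:3]`, is methanesulfonyl cyanide, in which C7-N3 is drawn as a triple bond and N3 is the terminal atom. The right side holds one molecule, `CS(=O)(=O)[c:7]1[n:3][n:1][n:2][n:9]1-c1ccc(C(F)(F)F)cc1`, a tetrazole: a five-membered ring of one carbon and four nitrogen atoms, drawn with no formal charge. Two bonds are new: N9-C7 forms and N1-N3 forms, and these close the ring C7, N9, N2, N1, N3. No bond breaks as drawn. C7-N3 and N2-N1 both stand in the product as ring bonds. The ring atoms N2, N1 and N3 carry no substituent.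

A reaction energy is the difference between the separate, relaxed molecules of the two sides; the geometries come from B3LYP-D3(BJ)/def2-SVP and stay the same at both levels; the comparison is of electronic energies in the gas phase. At B3LYP/def2-SVP this step's reaction energy is -29.6 kcal/mol; at B3LYP-D3(BJ)/def2-SVP it is -37.7 kcal/mol; that is a shift of -8.1 kcal/mol. Among the 31 steps counted for this class, the shift has its median at -6.8 kcal/mol; -8.5 kcal/mol to -5.7 kcal/mol holds eight of ten; among those counted, this step lies inside that span. On a further step of the class, take 6.8 kcal/mol off the value at B3LYP/def2-SVP, and the result estimates that step's reaction energy at B3LYP-D3(BJ)/def2-SVP, with a margin of 1.7 kcal/mol (how far that span reaches from its median); it is the shift's spread that the margin measures: how near either level comes to the true value is another matter. This step by the rule: -29.6 kcal/mol less 6.8 kcal/mol comes to -36.4 kcal/mol, against -37.7 kcal/mol at B3LYP-D3(BJ)/def2-SVP, a gap of 1.3 kcal/mol, inside the margin; if the 6.8 kcal/mol is left out, the gap comes to 8.1 kcal/mol.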